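Take the reaction as drawn: `COc1ccccc1-[n:2]1[n:4][n:8][c:5](C)[n:9]1>>COc1ccccc1[N-:2][N+:9]#[C:5]C.[N:4]#[N:8]`. Start with the groups. On N2 sits an aryl ring with a methoxy group in the ortho position, and on C5 sits a methyl group. N4, N8 and N9 carry no substituent. The tetrazole ring has five atoms.

As drawn, from left to right, this step is a loss of dinitrogen from a 2,5-disubstituted tetrazole to a nitrile imine.

So what has to happen? C5-N8 and N2-N4 break, and N4 and N8 leave as `[N:4]#[N:8]`. What stays behind is `C[C:5]#[N+:9][N-:2]c1ccccc1OC`, with a formal negative charge on N2 and a formal positive charge on N9. On the right, C5-N9 and N4-N8 are both drawn as triple bonds.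

Now two questions for you. How high is the barrier of this step? And when you say "the barrier", which number do you mean? There is one saddle point here, yet several correct numbers can be quoted for it.

Let us fix the terms: the level is ωB97M-V/def2-TZVP//B3LYP-D3(BJ)/def2-SVP in the gas phase and the energies are given in electronic energy, unless something else is named; a barrier is counted from the reactant at its lowest located minimum. Your starting point is a barrier in electronic energy above the reactant at its lowest located minimum at ωB97M-V/def2-TZVP//B3LYP-D3(BJ)/def2-SVP in the gas phase that comes to 45.8 kcal/mol.

What happens when you change the kind of energy? Take the vibrations at their zero point, and you have a barrier in electronic energy with zero-point energy above the reactant at its lowest located minimum at ωB97M-V/def2-TZVP//B3LYP-D3(BJ)/def2-SVP in the gas phase that comes to 42.3 kcal/mol.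

The enthalpy of activation is the difference in enthalpy between the saddle point and the reactant. For this step the calculation finds a barrier in enthalpy above the reactant at its lowest located minimum at ωB97M-V/def2-TZVP//B3LYP-D3(BJ)/def2-SVP in the gas phase that comes to 42.9 kcal/mol.

Next comes free energy, where you meet a barrier in free energy (harmonic, 1 atm) above the reactant at its lowest located minimum at ωB97M-V/def2-TZVP//B3LYP-D3(BJ)/def2-SVP in the gas phase that comes to 41.3 kcal/mol. Treat the low modes after Grimme, and you read a barrier in free energy (low modes after Grimme, 1 atm) above the reactant at its lowest located minimum at ωB97M-V/def2-TZVP//B3LYP-D3(BJ)/def2-SVP in the gas phase that comes to 41.6 kcal/mol. And the standard state? Here you find a barrier in free energy (harmonic, 1 M) above the reactant at its lowest located minimum at ωB97M-V/def2-TZVP//B3LYP-D3(BJ)/def2-SVP in the gas phase that comes to 41.3 kcal/mol, and beside it a barrier in free energy (low modes after Grimme, 1 M) above the reactant at its lowest located minimum at ωB97M-V/def2-TZVP//B3LYP-D3(BJ)/def2-SVP in the gas phase that comes to 41.6 kcal/mol.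

Now go back to electronic energy and vary the method instead. Keeping the structures of the saddle point and of the minima on both sides as B3LYP-D3(BJ)/def2-SVP gave them, the barrier in electronic energy above the reactant at its lowest located minimum in the gas phase is 37.0 kcal/mol at B3LYP-D3(BJ)/def2-SVP, 36.7 kcal/mol at B3LYP/6-31G(d), 46.0 kcal/mol at M06-2X/6-31G(d), 45.2 kcal/mol at ωB97X-D/6-311+G(d,p) and 45.8 kcal/mol at ωB97M-V/def2-TZVP.

How does each compare with the method that made the geometries? Take them in turn. In electronic energy in the gas phase, the change from B3LYP-D3(BJ)/def2-SVP to B3LYP/6-31G(d)//B3LYP-D3(BJ)/def2-SVP moves the barrier, counted from the reactant at its lowest located minimum, by 0.3 kcal/mol, which counts as about the same. Next, in electronic energy in the gas phase, the change from B3LYP-D3(BJ)/def2-SVP to M06-2X/6-31G(d)//B3LYP-D3(BJ)/def2-SVP raises the barrier, counted from the reactant at its lowest located minimum, by 9.0 kcal/mol. And for the third, in electronic energy in the gas phase, the change from B3LYP-D3(BJ)/def2-SVP to ωB97X-D/6-311+G(d,p)//B3LYP-D3(BJ)/def2-SVP raises the barrier, counted from the reactant at its lowest located minimum, by 8.2 kcal/mol.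

What about a solvent? Put a continuum around the molecule, and going from the gas phase to a conductor-like polarizable continuum model of toluene at B3LYP-D3(BJ)/def2-SVP, in electronic energy, raises the barrier, counted from the reactant at its lowest located minimum, by 1.4 kcal/mol, while going from the gas phase to the SMD (solvation model based on density) continuum model of toluene at B3LYP-D3(BJ)/def2-SVP, in electronic energy, raises the barrier, counted from the reactant at its lowest located minimum, by 1.9 kcal/mol. Change the solvent, and going from the gas phase to a conductor-like polarizable continuum model of acetonitrile at B3LYP-D3(BJ)/def2-SVP, in electronic energy, raises the barrier, counted from the reactant at its lowest located minimum, by 2.4 kcal/mol, while going from the gas phase to the SMD (solvation model based on density) continuum model of acetonitrile at B3LYP-D3(BJ)/def2-SVP, in electronic energy, raises the barrier, counted from the reactant at its lowest located minimum, by 3.0 kcal/mol.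

Where does the step lead?

The step has a reaction energy of 20.5 kcal/mol in electronic energy between the minima at the two ends of the path at ωB97M-V/def2-TZVP//B3LYP-D3(BJ)/def2-SVP in the gas phase. The calculation finds a reaction energy of 17.1 kcal/mol in electronic energy between the minima at the two ends of the path at B3LYP-D3(BJ)/def2-SVP in the gas phase.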